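`[H]/N=[C:1](\C)[NH:4][C:5](C(O)O)=[CH2:9]`

Read as drawn, C1 carries a methyl group, a double bond to an unlabelled nitrogen with one hydrogen, and a single bond to N4, while C5 carries a carbon with two hydroxyl groups, a single bond to N4, and a double bond to the methylene end C9. The step under discussion is `[H]/N=[C:1](\C)[NH:4][C:5](C(O)O)=[CH2:9]>>[H]/N=[C:1](\C)[CH2:9]/[C:5](C(O)O)=[N:4]/[H]`. What is called its class here: steps of two public data sets, computed anew, whose bonds form, break and change in order between the same elements and in the same pattern as this one's. The reactant is one neutral molecule, and N4, which bears one hydrogen, is the sole atom joining the unit around C1 to the unit around C5 and C9. Its double bonds are one carbon-nitrogen double bond at C1 and one carbon-carbon double bond, C5 to C9. The product has the same atoms as the reactant, so the step is the isomerisation of one molecule, with no partner. Four bonds between the labelled atoms change. C1-C9 forms, and N4-C1 breaks. N4-C5 rises to a double bond, and C5-C9 drops to a single bond. The unit around C1 thus passes from N4 to C9. No hydrogen changes its place: N4 bears one on each side of the arrow, and C9 bears two. The methyl group, the unlabelled nitrogen and the carbon with two hydroxyl groups stand outside the bonds that change. At the saddle point the reacting atoms C1, N4, C5 and C9 form a ring of four atoms. New in the product are the C1-C9 bond, with C9 now a methylene link between C1 and C5, and a carbon-nitrogen double bond at C5, where N4 now bears its one hydrogen and C5 alone. Geometries from B3LYP-D3(BJ)/def2-SVP; on them electronic energies in the gas phase, barriers from the minimum at the reactant end of the path. The barrier of this step: 71.1 kcal/mol at M06-2X/def2-TZVP; 71.4 kcal/mol at ωB97M-V/def2-TZVP; the move, +0.3 kcal/mol. The 196 steps of its class computed alike show -1.6 kcal/mol in the median for that change, eight of ten between -2.2 kcal/mol and 0.0 kcal/mol: this step lies over the upper end of that span. For a next step of this class computed alike: add the class's median to the barrier at M06-2X/def2-TZVP and allow for 1.6 kcal/mol: in eight of ten or more of these steps the sum lay that near the barrier at ωB97M-V/def2-TZVP. On this step itself 71.1 kcal/mol with the median added gives 69.5 kcal/mol, 1.9 kcal/mol from the 71.4 kcal/mol at ωB97M-V/def2-TZVP: outside that allowance; with nothing added the two barriers lie 0.3 kcal/mol apart; this step is one of the 196 steps counted.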